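Look at the drawing with me: `CCOC[C:4]#[CH:1].C1CO[BH:9]O1>>CCOC[C:4](=[CH2:1])[B:9]1OCCO1`. On the left, C1 is the end of the alkyne and carries one hydrogen. Its partner C4 carries a methylene group, and that methylene leads through an oxygen to an ethyl group. The second molecule is a five-membered ring. B9 sits in that ring between two oxygens and carries H9. What has to change? The C4-B9 bond forms, the C1-H9 bond forms and the B9-H9 bond breaks, while C4-C1, triple on the left, is drawn double on the right. The step drawn here, read from left to right, is a hydroboration of an alkyne by a free monomeric borane, boron and hydrogen adding to one side over four centres.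

How high is the barrier of this step? Which kind of energy are you quoting when you name it? And what becomes of the number when the geometries stay and the level is exchanged? Here the level is ωB97M-V/def2-TZVP//B3LYP-D3(BJ)/def2-SVP in the gas phase, energies are told in electronic energy and a barrier is measured from the separated molecules, save where something else is named. You start from the bare figure: the step has a 33.8 kcal/mol barrier in electronic energy above the separated molecules at ωB97M-V/def2-TZVP//B3LYP-D3(BJ)/def2-SVP in the gas phase.

What about zero-point energy? The calculation gives a 34.1 kcal/mol barrier in electronic energy with zero-point energy above the separated molecules at ωB97M-V/def2-TZVP//B3LYP-D3(BJ)/def2-SVP in the gas phase. The barrier, counted from the separated molecules, moves by 0.3 kcal/mol when electronic energy with zero-point energy takes the place of electronic energy at B3LYP-D3(BJ)/def2-SVP in the gas phase: the two values count as about the same. And enthalpy? Here you find a 33.5 kcal/mol barrier in enthalpy above the separated molecules at ωB97M-V/def2-TZVP//B3LYP-D3(BJ)/def2-SVP in the gas phase. The barrier, counted from the separated molecules, moves by 0.3 kcal/mol when enthalpy takes the place of electronic energy at B3LYP-D3(BJ)/def2-SVP in the gas phase: the two values count as about the same.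

Free energy comes next, and the step shows a 46.2 kcal/mol barrier in free energy (harmonic, 1 atm) above the separated molecules at ωB97M-V/def2-TZVP//B3LYP-D3(BJ)/def2-SVP in the gas phase. The barrier, counted from the separated molecules, rises by 12.4 kcal/mol when free energy (harmonic, 1 atm) takes the place of electronic energy at B3LYP-D3(BJ)/def2-SVP in the gas phase. The treatment of low modes after Grimme places each vibration's entropy between that of a harmonic oscillator and that of a free rotor, the softer the vibration the closer to the rotor, while zero-point energy and enthalpy stay harmonic. With that treatment you read a 46.9 kcal/mol barrier in free energy (low modes after Grimme, 1 atm) above the separated molecules at ωB97M-V/def2-TZVP//B3LYP-D3(BJ)/def2-SVP in the gas phase. The barrier, counted from the separated molecules, rises by 13.1 kcal/mol when free energy (low modes after Grimme, 1 atm) takes the place of electronic energy at B3LYP-D3(BJ)/def2-SVP in the gas phase. And the standard state? Exchanging it gives a 44.3 kcal/mol barrier in free energy (harmonic, 1 M) above the separated molecules at ωB97M-V/def2-TZVP//B3LYP-D3(BJ)/def2-SVP in the gas phase. The barrier, counted from the separated molecules, rises by 10.5 kcal/mol when free energy (harmonic, 1 M) takes the place of electronic energy at B3LYP-D3(BJ)/def2-SVP in the gas phase. The low-mode treatment in that standard state yields a 45.0 kcal/mol barrier in free energy (low modes after Grimme, 1 M) above the separated molecules at ωB97M-V/def2-TZVP//B3LYP-D3(BJ)/def2-SVP in the gas phase. The barrier, counted from the separated molecules, rises by 11.2 kcal/mol when free energy (low modes after Grimme, 1 M) takes the place of electronic energy at B3LYP-D3(BJ)/def2-SVP in the gas phase.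

Now keep the structures and exchange the level. With the saddle point and the minima on both sides kept as optimised at B3LYP-D3(BJ)/def2-SVP, the barrier in electronic energy above the separated molecules in the gas phase comes to 30.5 kcal/mol at B3LYP-D3(BJ)/def2-SVP, 32.5 kcal/mol at B3LYP-D3(BJ)/6-31G(d), 33.5 kcal/mol at M06-2X/6-311+G(d,p), 34.0 kcal/mol at ωB97X-D/def2-TZVP and 33.8 kcal/mol at ωB97M-V/def2-TZVP. Set each against the level of the geometry itself. Going from B3LYP-D3(BJ)/def2-SVP to B3LYP-D3(BJ)/6-31G(d)//B3LYP-D3(BJ)/def2-SVP, in electronic energy in the gas phase, raises the barrier, counted from the separated molecules, by 2.0 kcal/mol. Going from B3LYP-D3(BJ)/def2-SVP to M06-2X/6-311+G(d,p)//B3LYP-D3(BJ)/def2-SVP, in electronic energy in the gas phase, raises the barrier, counted from the separated molecules, by 3.0 kcal/mol. Going from B3LYP-D3(BJ)/def2-SVP to ωB97X-D/def2-TZVP//B3LYP-D3(BJ)/def2-SVP, in electronic energy in the gas phase, raises the barrier, counted from the separated molecules, by 3.5 kcal/mol.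

Where does the step lead? The product is `[CH2:1]=[C:4](COCC)[B:9]1OCCO1`, with B9 on C4 and a methylene end at C1. The step has a reaction energy that comes to -46.3 kcal/mol in electronic energy between the minima at the two ends of the path at B3LYP-D3(BJ)/def2-SVP in the gas phase. The reaction shows a reaction energy that comes to -44.1 kcal/mol in electronic energy between the minima at the two ends of the path at ωB97M-V/def2-TZVP//B3LYP-D3(BJ)/def2-SVP in the gas phase.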